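The groups on the reacting atoms can be read straight off the drawing: `O=[N+]([O-])c1ccc([C:2]#[CH:8])cc1.C[S:6][OH:1]>>C[S@:6]([C:2](c1ccc([N+](=O)[O-])cc1)=[CH2:8])=[O:1]`. One molecule is a terminal alkyne, with its triple bond between C2 and C8. C8 is the end of the chain and carries one hydrogen. C2 carries a benzene ring, and that ring has a nitro group on the carbon opposite the one joined to C2. The other molecule is methanesulfenic acid, with three non-hydrogen atoms: S6 bears a methyl group and O1, and O1 bears H1. In this step the acid adds across the triple bond. O1-H1 breaks and C8-H1 forms, which hands the hydrogen of the acid to the end carbon of the alkyne. C2-S6 forms in the same step, joining the sulfur to the carbon that bears the ring. The product is a vinyl sulfoxide: C8-C2 is a double bond, C8 now bears two hydrogens, C2 bears the ring and the sulfur, and O1 stays on S6 as the sulfoxide oxygen, with the sulfur drawn as a stereocentre.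

Of this reaction's class 37 reactions are computed by us and summarised on a card (the numbers of one class's reactions, counted together); each is, as drawn, a syn addition of a sulfenic acid to an alkyne over five centres, giving the vinyl sulfoxide; they all pair ethyne with a sulfenic acid, or a terminal alkyne with methanesulfenic acid or another sulfenic acid; they have 10 to 16 non-hydrogen atoms in all. The card's reactions differ from one another in the group on the triple bond and the group on the sulfur of a sulfenic acid. Measured from the separated molecules, every barrier here is an electronic energy at ωB97M-V/def2-TZVP//B3LYP-D3(BJ)/def2-SVP in the gas phase. 13.1 kcal/mol is the card's median barrier, and 11.6 kcal/mol to 16.1 kcal/mol holds eight of ten of its barriers. Estimating each member by the median of all the others gives a mean absolute error of 1.6 kcal/mol, and 73% of the members come out within two kcal/mol. Without this reaction in the count the card's median, its estimate, is 13.1 kcal/mol. Calculated, this reaction's barrier is 12.4 kcal/mol. Among the card's barriers this one lies inside the span that holds eight of ten. The estimate is 0.7 kcal/mol too high; this miss is smaller than the card's mean error, 1.6 kcal/mol. At the saddle point, the card has C8-H1 between 1.38 Å and 1.49 Å in eight of ten reactions and estimates 1.44 Å; calculated: 1.47 Å; the card has C2-S6 between 2.36 Å and 2.46 Å in eight of ten reactions and estimates 2.40 Å; calculated: 2.39 Å; the card has O1-H1 between 1.13 Å and 1.21 Å in eight of ten reactions and estimates 1.17 Å; calculated: 1.14 Å.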